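On the left of `C[CH:7](C)[S:3][S@@:1](c1ccccc1Cl)=[O:6]>>C[C:7](C)=[S:3].Clc1ccccc1[S:1][OH:6]`, two methyl groups and the hydrogen H7 stand on C7, and C7 is bonded to S3. S3 is bonded to S1, a stereocentre as drawn, which bears O6 through a double bond and also bears a benzene ring. That ring carries a chlorine on the carbon next to the one attached to S1. H7 and O6 are linked through the chain of C7, S3 and S1.

As drawn, from left to right, this step is a syn elimination of a thiosulfinate over five centres, giving a thiocarbonyl compound and a sulfenic acid.

One molecule gives two: the S3-S1 bond breaks, and this is the bond that divides the reactant. H7 passes from carbon to oxygen, as the C7-H7 bond breaks and the new H7-O6 bond forms. At the saddle point the reacting atoms form a ring of five atoms. C7-S3 rises to a double bond, giving a thiocarbonyl carbon that bears two methyl groups and a terminal sulfur, S3. S1-O6 drops to a single bond, and in the sulfenic acid O6 bears H7 while S1 bears O6 and the chlorinated benzene ring.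

Counted from the reactant at its lowest located minimum: electronic energies, gas phase, geometries from B3LYP-D3(BJ)/def2-SVP throughout. From B3LYP/def2-SVP to B3LYP-D3(BJ)/def2-SVP this step's barrier goes from 15.3 kcal/mol to 16.4 kcal/mol: by +1.1 kcal/mol. Over 96 steps of the class, computed alike, that change has a median of +0.7 kcal/mol; its middle eight tenths run from +0.1 kcal/mol to +1.9 kcal/mol: this step lies inside that span. The class's median move, +0.7 kcal/mol, is smaller than the allowance, so it is the allowance that counts; for a next step computed alike expect the barrier at B3LYP-D3(BJ)/def2-SVP within 1.2 kcal/mol of its barrier at B3LYP/def2-SVP plus the class's median: it held in eight of ten or more of these steps. Left as they are, this step's two barriers are 1.1 kcal/mol apart; the sum with the median, 16.0 kcal/mol, is 0.4 kcal/mol off, within the allowance. This step is not among the 96 steps counted. Oxidised sulfur needs a larger basis than def2-SVP. On the same geometries the more reliable ωB97M-V/def2-TZVP gives this step a barrier of 28.3 kcal/mol.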